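How high is the barrier when this allyl compound meets formaldehyde, and which bonds change along the way?

Read the groups off the drawing: `C1CO[B:4]([CH2:7][CH:2]=[CH2:3])O1.[CH2:6]=[O:5]>>C1CO[B:4]([O:5][CH2:6][CH2:3][CH:2]=[CH2:7])O1`. Boron B4 sits in a five-membered ring with two oxygens and two methylene carbons, and its third bond runs to C7, the methylene end of an allyl group. C7 is bonded to C2, which bears one hydrogen and a double bond to C3, the terminal methylene carbon. The partner `[CH2:6]=[O:5]` is formaldehyde: C6 bears two hydrogens and a double bond to O5.

The step drawn here, read from left to right, is an allylboration of an aldehyde.

Two bonds form and one breaks. C3-C6 forms, joining the terminal carbon of the allyl group to the carbon of formaldehyde. B4-O5 forms, joining boron to the oxygen of formaldehyde. C7-B4 breaks, parting boron from C7. At the saddle point, B4, O5, C6, C3, C2 and C7 form a ring of six atoms, boat in shape. O5-C6 drops to a single bond, C3-C2 drops to a single bond, and C2-C7 rises to a double bond. In the product `[CH2:7]=[CH:2][CH2:3][CH2:6][O:5][B:4]1OCCO1`, boron bears O5, and O5 bears a four-carbon chain, C6, C3, C2 and C7, that ends in the new terminal double bond.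

B3LYP-D3(BJ)/def2-SVP for energies, geometries and harmonic frequencies alike, ideal gases at 298.15 K and 1 atm each; in this class two molecules meet at the saddle point, and barriers count from the separated molecules. To reach a free energy of activation the electronic barrier is corrected for zero-point energy, for thermal enthalpy and, through minus the temperature times its change, for entropy. In free energy the barrier of this step reads 20.6 kcal/mol, in electronic energy 3.7 kcal/mol: they differ by the correction, +16.9 kcal/mol. At the saddle point the two partners travel and tumble as one body; the free motion that is lost shows in the entropy term, +15.9 kcal/mol by itself. 56 steps of the class are counted: their median correction is +17.2 kcal/mol, and four of five run from +16.3 kcal/mol to +18.2 kcal/mol; this step's correction lies inside that range. The rule to carry over: electronic barrier plus 17.2 kcal/mol gives the barrier in free energy, within 1.0 kcal/mol for at least four in five counted steps. Here: 20.9 kcal/mol by the sum, 20.6 kcal/mol by the calculation: 0.3 kcal/mol apart, inside the margin.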